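What sits on the reacting atoms? The step as drawn is `COC(OC)[N+:9]([B-:8](F)(F)[CH2:6][CH:7]=[CH2:4])=[CH2:1]>>COC(OC)[N:9]([B:8](F)F)[CH2:1][CH2:4][CH:7]=[CH2:6]`. On the left, N9 bears a formal plus charge and holds C1, a methylene end, through a double bond. N9 also carries a carbon with two methoxy groups and a hydrogen. N9 is bonded as well to B8, which has a formal minus charge, two fluorines and the allyl chain, attached through C6. The far end of that chain is C4, a methylene end double-bonded to C7. On the right, B8 keeps its fluorines and N9, and C6 has become the methylene end. Read from the drawing, C4-C1 forms and C6-B8 breaks. C4-C7 drops to a single bond, N9-C1 drops to a single bond, and C7-C6 rises to a double bond. The step drawn here, read from left to right, is a transfer of the allyl group from boron to the imine carbon within the adduct of an allylborane with an imine, over a ring of six, giving an aminoborane. In the calculation, the reacting atoms at the saddle point form a ring of six, a boat.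

What has to be known about any barrier quoted for this step? Its level. The saddle point and the minima on both sides were optimised at B3LYP-D3(BJ)/def2-SVP, and each further level is a single point on those structures. How high is the barrier at each level, and what is the reaction energy? Here the level is B3LYP-D3(BJ)/def2-SVP in the gas phase, energies are told in electronic energy and a barrier is measured from the reactant at its lowest located minimum, save where something else is named.

The calculation assigns the step a barrier of 9.8 kcal/mol above the reactant at its lowest located minimum, in electronic energy at B3LYP-D3(BJ)/def2-SVP in the gas phase. What does a change of basis set alone give? The same structures carry a barrier of 11.3 kcal/mol above the reactant at its lowest located minimum, in electronic energy at B3LYP-D3(BJ)/def2-TZVP//B3LYP-D3(BJ)/def2-SVP in the gas phase. And a second functional on the original basis set? Here the step has a barrier of 8.1 kcal/mol above the reactant at its lowest located minimum, in electronic energy at PBE0-D3(BJ)/def2-SVP//B3LYP-D3(BJ)/def2-SVP in the gas phase. A third functional can be asked on both basis sets. It brings a barrier of 12.6 kcal/mol above the reactant at its lowest located minimum, in electronic energy at ωB97X-D/def2-SVP//B3LYP-D3(BJ)/def2-SVP in the gas phase. With the basis set changed, the result is a barrier of 14.0 kcal/mol above the reactant at its lowest located minimum, in electronic energy at ωB97X-D/def2-TZVP//B3LYP-D3(BJ)/def2-SVP in the gas phase. One level remains, with a fourth functional, and it comes to a barrier of 14.2 kcal/mol above the reactant at its lowest located minimum, in electronic energy at ωB97M-V/def2-TZVP//B3LYP-D3(BJ)/def2-SVP in the gas phase.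

Now the other end of the step: what energy lies between the two minima? The level of the geometry returns a -27.0 kcal/mol reaction energy between the reactant and the product, each at its lowest located minimum, in electronic energy at B3LYP-D3(BJ)/def2-SVP in the gas phase, and the change of basis set returns a -27.1 kcal/mol reaction energy between the reactant and the product, each at its lowest located minimum, in electronic energy at B3LYP-D3(BJ)/def2-TZVP//B3LYP-D3(BJ)/def2-SVP in the gas phase. The second functional comes with a -29.1 kcal/mol reaction energy between the reactant and the product, each at its lowest located minimum, in electronic energy at PBE0-D3(BJ)/def2-SVP//B3LYP-D3(BJ)/def2-SVP in the gas phase. The third has a -29.1 kcal/mol reaction energy between the reactant and the product, each at its lowest located minimum, in electronic energy at ωB97X-D/def2-SVP//B3LYP-D3(BJ)/def2-SVP in the gas phase on one basis set and a -29.2 kcal/mol reaction energy between the reactant and the product, each at its lowest located minimum, in electronic energy at ωB97X-D/def2-TZVP//B3LYP-D3(BJ)/def2-SVP in the gas phase on the other. The fourth has a -27.5 kcal/mol reaction energy between the reactant and the product, each at its lowest located minimum, in electronic energy at ωB97M-V/def2-TZVP//B3LYP-D3(BJ)/def2-SVP in the gas phase.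

How far does each barrier lie from the number at the geometry's own level? In electronic energy in the gas phase, the change from B3LYP-D3(BJ)/def2-SVP to B3LYP-D3(BJ)/def2-TZVP//B3LYP-D3(BJ)/def2-SVP raises the barrier, counted from the reactant at its lowest located minimum, by 1.5 kcal/mol. For the second functional, in electronic energy in the gas phase, the change from B3LYP-D3(BJ)/def2-SVP to PBE0-D3(BJ)/def2-SVP//B3LYP-D3(BJ)/def2-SVP lowers the barrier, counted from the reactant at its lowest located minimum, by 1.7 kcal/mol. The third functional has two shifts to report. On its original basis set, in electronic energy in the gas phase, the change from B3LYP-D3(BJ)/def2-SVP to ωB97X-D/def2-SVP//B3LYP-D3(BJ)/def2-SVP raises the barrier, counted from the reactant at its lowest located minimum, by 2.8 kcal/mol. On the other, in electronic energy in the gas phase, the change from B3LYP-D3(BJ)/def2-SVP to ωB97X-D/def2-TZVP//B3LYP-D3(BJ)/def2-SVP raises the barrier, counted from the reactant at its lowest located minimum, by 4.2 kcal/mol. For the fourth, in electronic energy in the gas phase, the change from B3LYP-D3(BJ)/def2-SVP to ωB97M-V/def2-TZVP//B3LYP-D3(BJ)/def2-SVP raises the barrier, counted from the reactant at its lowest located minimum, by 4.4 kcal/mol.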